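Start with what the drawing settles, `C/[N:4]=[N+:9](\C)[N-:5]c1cccc(Cl)c1.[CH:3]#[CH:2]>>C[N:4]1[N:9](C)[N:5](c2cccc(Cl)c2)[CH:2]=[CH:3]1`: N4 carries a methyl group, the central N9 carries the other, N5 carries a chlorophenyl ring, and C2 and C3 carry hydrogen alone. N4 is doubly bonded to N9, N9 bears the positive formal charge and N5 the negative one.

The step drawn here, read from left to right, is a 1,3-dipolar cycloaddition of an azimine to an alkyne.

Two bonds must form, N4-C3 and N5-C2, and the product holds a ring of five atoms. What has to be known next is how hard that is to reach and where it ends. The forecaster reasoned that an azimine with both ends substituted would be reactive and poorly stabilized. The forecaster judged that acetylene would offer little, and it thought the ease of the step would come from the azimine. For the overall energy, the forecaster argued that two new carbon-nitrogen bonds and the loss of charge separation should outweigh the two lost pi bonds. It expected the step to run downhill.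

Which number is meant? What follows is electronic energy at ωB97M-V/def2-TZVP on geometries from B3LYP-D3(BJ)/def2-SVP in the gas phase wherever nothing else is named, with each barrier counted from the separated molecules. On that footing the calculation finds a barrier in electronic energy above the separated molecules at ωB97M-V/def2-TZVP//B3LYP-D3(BJ)/def2-SVP in the gas phase that comes to 13.4 kcal/mol. As for this height, the blind forecast of 13.0 kcal/mol for the barrier in electronic energy above the separated molecules at ωB97M-V/def2-TZVP//B3LYP-D3(BJ)/def2-SVP in the gas phase came out 0.4 kcal/mol too low, which counts as a hit.

But what does a bare electronic energy leave out? Zero-point energy is the vibrational energy that a molecule keeps even at absolute zero. Including it brings a barrier in electronic energy with zero-point energy above the separated molecules at ωB97M-V/def2-TZVP//B3LYP-D3(BJ)/def2-SVP in the gas phase that comes to 14.6 kcal/mol. Enthalpy is the next kind to ask about, and it comes out as a barrier in enthalpy above the separated molecules at ωB97M-V/def2-TZVP//B3LYP-D3(BJ)/def2-SVP in the gas phase that comes to 13.7 kcal/mol.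

What happens once free energy is the quantity asked for? The calculation arrives at a barrier in free energy (harmonic, 1 atm) above the separated molecules at ωB97M-V/def2-TZVP//B3LYP-D3(BJ)/def2-SVP in the gas phase that comes to 25.0 kcal/mol. Does the handling of the low modes matter? The alternative treatment yields a barrier in free energy (low modes after Grimme, 1 atm) above the separated molecules at ωB97M-V/def2-TZVP//B3LYP-D3(BJ)/def2-SVP in the gas phase that comes to 25.1 kcal/mol. The standard state is still open, and here stands a barrier in free energy (harmonic, 1 M) above the separated molecules at ωB97M-V/def2-TZVP//B3LYP-D3(BJ)/def2-SVP in the gas phase that comes to 23.1 kcal/mol.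

How much of the height belongs to the method, with the structures left untouched? On the geometries optimised at B3LYP-D3(BJ)/def2-SVP, the saddle point's and those of the minima on both sides, the barrier in electronic energy above the separated molecules in the gas phase comes to 8.3 kcal/mol at B3LYP-D3(BJ)/def2-SVP, 10.5 kcal/mol at PBE0-D3(BJ)/def2-TZVP, 11.0 kcal/mol at ωB97X-D/def2-SVP, 15.0 kcal/mol at ωB97X-D/def2-TZVP and 13.4 kcal/mol at ωB97M-V/def2-TZVP.

And what of a surrounding medium, so far left aside? Going from the gas phase to a conductor-like polarizable continuum model of acetonitrile at B3LYP-D3(BJ)/def2-SVP, in electronic energy, raises the barrier, counted from the separated molecules, by 3.8 kcal/mol.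

Where, finally, does the step lead? The path ends with a reaction energy of -54.1 kcal/mol in electronic energy between the minima at the two ends of the path at ωB97M-V/def2-TZVP//B3LYP-D3(BJ)/def2-SVP in the gas phase. The separated molecules show a reaction energy of -66.6 kcal/mol in electronic energy between the separate, relaxed molecules of the two sides at ωB97M-V/def2-TZVP//B3LYP-D3(BJ)/def2-SVP in the gas phase. The blind forecast of -45.0 kcal/mol for the reaction energy in electronic energy between the separate, relaxed molecules of the two sides at ωB97M-V/def2-TZVP//B3LYP-D3(BJ)/def2-SVP in the gas phase came out 21.6 kcal/mol too high.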